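The atoms and their bonds stay the same on both sides of this step, and that is the place to start with your question about what moves here. Look at the drawing: `FC(F)(Sc1cc[c:4]([C:3]([NH:8][c:6]2c(C(O)=O)oc[cH:1]2)=[O:7])[cH:5]c1)F`. The step is a turn around the carbon-nitrogen bond of an N-aryl amide. C3 carries O7 and, through C4, a benzene ring with a trifluoromethylthio group opposite C4. N8 carries H8 and C6, and C6 belongs to a furan ring whose neighbouring carbon, next to the ring oxygen, holds a carboxylic acid. OrbMol v2 (a neural network potential) gave the coordinates and energies. Now ask what the drawing leaves open. Which atom holds the side of O7 at each end? What happens to the length of C3-N8, and to the angles around N8? Does the benzene ring stay put? What does the crossing cost?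

Take O7 as your reference. The side of O7 is held by C6 before the turn and by H8 after the turn. The torsion angle O7-C3-N8-H8 goes from about 175° through 67° at the saddle point to about 15°. The torsion angle O7-C3-N8-C6 reads -67° in the transition structure, against about 0° before the turn and about -160° after the turn. At the transition state both groups on N8 lean toward O7, one on each face of the carbonyl plane. Now look at the bonds on C3. C3-N8 is 1.37 Å before the turn, 1.44 Å at the saddle point and 1.38 Å after the turn. C3-C4 is 1.50 Å before the turn, 1.49 Å in the transition state and 1.50 Å after the turn. Turn next to the nitrogen. The total of the bond angles around N8 goes from 360° before the turn to about 345° at the saddle point and to 360° after the turn. The tilt about N8-C6, counted from flat, is about 0° before the turn, about 30° at the saddle point and about 15° after the turn. Then follow the ring that bears C5. The group joined through C3-C4 turns as well. The twist about C3-C4 (zero when flat) goes from about 20° before the turn to about 0° at the saddle point and to about 50° after the turn.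

Last come the energies. Gas-phase electronic energy is meant, counted from the starting form, unless noted. The path crosses a saddle point 15.9 kcal/mol above the start in electronic energy, and the thermal treatment gives a free energy barrier of 15.4 kcal/mol at 298 K and one atmosphere (low modes after Grimme). The path was traced from a single initial conformer. The second minimum sits 5.8 kcal/mol above the first in electronic energy. That end form faces a barrier of 10.1 kcal/mol in electronic energy for the way back. OrbMol v2 was built to copy ωB97M-V with def2-TZVPD. In free energy at 298 K the end lies at 5.4 kcal/mol against the start. Just one of the two ways over the top was calculated.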